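How does this aldehyde add to this substituted diene, and how high is the barrier on each way of doing it?

Let us start with what the drawings tell us. The diene is `CC[C:5]1=[CH:1][CH:3]=[CH:2]C1`: a five-membered ring with double bonds at C5-C1 and C3-C2, joined by the single bond C1-C3. Its two ends are C5 and C2. C5 carries the ethyl group, C2 carries a hydrogen, and a ring methylene links the two ends. The other partner is the aldehyde `C1COC([CH:6]=[O:4])O1`. Its carbonyl carbon C6 is double-bonded to O4, carries a hydrogen, and is bonded to the acetal carbon of a five-membered ring with two oxygens.

Two new bonds must form, and the aldehyde can meet the diene ends either way round. In the ortho paths, C5-C6 forms and C2-O4 forms, as in `CC[C:5]1=[CH:1][CH:3]=[CH:2]C1.C1COC([CH:6]=[O:4])O1>>CC[C@@:5]12C[C@@H:2]([CH:3]=[CH:1]1)[O:4][C@@H:6]2C1OCCO1`. In the meta paths, C2-C6 forms and C5-O4 forms, as in `CC[C:5]1=[CH:1][CH:3]=[CH:2]C1.C1COC([CH:6]=[O:4])O1>>CC[C@:5]12C[C@H:2]([CH:3]=[CH:1]1)[C@@H:6](C1OCCO1)[O:4]2`. Each of these comes in an exo and an endo form, which gives four paths, and in each one the reacting atoms form a ring of six atoms at the transition state. On every path C6-O4 drops to a single bond, C5-C1 and C3-C2 drop to single bonds, and C1-C3 rises to a double bond.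

The forecaster reasoned that the ethyl group would push electron density toward the far end, C2. The forecaster expected that the electrophilic C6 would bond best to C2. It reasoned that joining C6 to C5 would be mismatched and would build a quaternary centre beside the carbon that bears the acetal group. The forecaster thought that the small oxygen would suit C5 better. It expected that both meta paths would have lower barriers than both ortho paths. The forecaster argued that the endo arrangement would be compact with more dispersion contact, and that endo would lie a little below exo in each pair.

Energies are given in electronic energy at ωB97M-V/def2-TZVP//B3LYP-D3(BJ)/def2-SVP in the gas phase and a barrier is counted from the separated molecules, unless something else is named. For the four barriers, the blind forecast that the barriers would rise in the order the endo meta path, the exo meta path, the endo ortho path and the exo ortho path holds: in rising order of the barrier in electronic energy above the separated molecules at ωB97M-V/def2-TZVP//B3LYP-D3(BJ)/def2-SVP in the gas phase: the endo meta path, 10.7 kcal/mol; the exo meta path, 11.9 kcal/mol; the endo ortho path, 13.6 kcal/mol; the exo ortho path, 15.7 kcal/mol.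

Now follow each path to its saddle point. The charges are IAO charges and the bond orders are of Wiberg's kind, in the IAO basis, at B3LYP-D3(BJ)/def2-SVP. The exo ortho structure shows 1.99 Å for C5-C6 and 2.09 Å for C2-O4 at the transition state of the exo ortho path, and C5-C6 is further along than C2-O4 at the transition state of the exo ortho path. The endo ortho structure has 1.94 Å for C5-C6 and 2.13 Å for C2-O4 at the transition state of the endo ortho path, and at the transition state of the endo ortho path, C2-O4 is less advanced than C5-C6. On the meta side, the exo structure has 1.92 Å for C2-C6 and 2.22 Å for C5-O4 at the transition state of the exo meta path, and at the transition state of the exo meta path, C5-O4 is less advanced than C2-C6. The endo meta structure has 1.92 Å for C2-C6 and 2.22 Å for C5-O4 at the transition state of the endo meta path, and at the transition state of the endo meta path, C5-O4 is less advanced than C2-C6. The transition state is central in all four paths.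

Set the two meta paths side by side, and the endo meta path is favoured over the exo meta path, of the paths computed. Between these two, the barrier in electronic energy above the separated molecules at ωB97M-V/def2-TZVP//B3LYP-D3(BJ)/def2-SVP in the gas phase of the endo meta path lies 1.2 kcal/mol below that of the exo meta path. Beside the endo ortho path, the barrier in electronic energy above the separated molecules at ωB97M-V/def2-TZVP//B3LYP-D3(BJ)/def2-SVP in the gas phase of the endo meta path lies 2.9 kcal/mol below that of the endo ortho path. Beside the exo ortho path, the barrier in electronic energy above the separated molecules at ωB97M-V/def2-TZVP//B3LYP-D3(BJ)/def2-SVP in the gas phase of the endo meta path lies 5.0 kcal/mol below that of the exo ortho path.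

The charges come next, for the two exo paths. The exo ortho transition state carries a charge of 0.01 e on C5 at the transition state of the exo ortho path, a charge of 0.00 e on C2 and a charge of -0.49 e on O4. The exo meta transition state carries a charge of -0.14 e on C2 at the transition state of the exo meta path, a charge of 0.15 e on C5 and a charge of -0.52 e on O4.

Now look at the products. In rising order of the reaction energy in electronic energy between the separate, relaxed molecules of the two sides at ωB97M-V/def2-TZVP//B3LYP-D3(BJ)/def2-SVP in the gas phase: the exo meta path, -19.3 kcal/mol, and the endo meta path, -18.6 kcal/mol, about the same; the exo ortho path, -16.7 kcal/mol, and the endo ortho path, -16.2 kcal/mol, about the same. Does the reaction energy go along with the barrier across the four paths?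

Among the four paths, in every pair that differs in both, the lower barrier in electronic energy above the separated molecules at ωB97M-V/def2-TZVP//B3LYP-D3(BJ)/def2-SVP in the gas phase goes with the lower reaction energy between the separate, relaxed molecules of the two sides; in two further pairs the barrier differs though the reaction energy does not.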